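Exam question: for the step `FC(F)(F)[C:8]#[N+:9][S-:6].COC(=O)[C:2]#[C:5]C(F)(F)F>>COC(=O)[c:2]1[s:6][n:9][c:8](C(F)(F)F)[c:5]1C(F)(F)F`, what is each molecule on the two sides, which bonds are new on the product side, which are gone, and what stands at the reacting atoms?

A trifluoromethyl group sits on C8 of `FC(F)(F)[C:8]#[N+:9][S-:6]`, whose other end, S6, carries no substituent; the chain runs from C8 through N9 to S6, with a formal plus charge on N9 and a formal minus charge on S6. In `COC(=O)[C:2]#[C:5]C(F)(F)F` the triple bond has a methyl ester group on C2 and a trifluoromethyl group on C5. As drawn, from left to right, this step is a 1,3-dipolar cycloaddition of a nitrile sulfide to an alkyne.

The right side holds one molecule, `COC(=O)[c:2]1[s:6][n:9][c:8](C(F)(F)F)[c:5]1C(F)(F)F`, an isothiazole: a five-membered ring of one sulfur, one nitrogen and three carbons. Two bonds form, and each joins an end of the nitrile sulfide to an end of the alkyne. C8-C5 is a new bond between the two carbons that bear trifluoromethyl groups, and these two groups stand on neighbouring ring atoms in the product. S6-C2 is the other new bond, between the sulfur and the carbon that bears the ester group. N9 takes part in neither new bond. No pair of labelled atoms bonded on the left stands apart on the right. C8-N9 is drawn as a triple bond on the left and as a ring bond on the right, and C5-C2 is drawn the same way. The formal charges on N9 and S6 have no counterpart in the product.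

Both reaction energies are differences between the separate, relaxed molecules of the two sides, product side less reactant side; geometries, harmonic frequencies and energies are all computed at B3LYP-D3(BJ)/def2-SVP in the gas phase; in this class two molecules become one; free energies are for ideal gases at 298.15 K, each species at 1 atm. A correction of +20.3 kcal/mol leads from this step's reaction energy of -93.5 kcal/mol in electronic energy to -73.2 kcal/mol in free energy. +17.9 kcal/mol is the entropy term by itself: two freely moving molecules have become one, which trades translation and rotation for vibration; the rest of the correction, +2.4 kcal/mol, is zero-point energy and thermal enthalpy. Whatever the class, over 22,021 computed steps in which two molecules become one, the largest with 28 non-hydrogen atoms, the median of the corrections is +18.1 kcal/mol and four in five fall between +16.1 kcal/mol and +19.7 kcal/mol; so a step of no known class is estimated by its electronic reaction energy plus 18.1 kcal/mol, with 2.0 kcal/mol as the margin. That count is mostly of cycloadditions, though, and a whole class of any kind can lie outside its margin, often at about 15 kcal/mol. In this class by itself 396 steps are counted: a median correction of +17.4 kcal/mol, with four in five from +15.9 kcal/mol to +19.4 kcal/mol; this step's own correction lies over that range. The reaction energy in free energy of a further step of this class is estimated by its electronic reaction energy plus 17.4 kcal/mol, the margin being 2.0 kcal/mol, that range's farthest reach from its median; such a margin covers the correction alone and says nothing of how accurate either reaction energy is. Here the rule by the count of molecules yields -75.4 kcal/mol and the calculation -73.2 kcal/mol: a gap of 2.2 kcal/mol, outside that rule's margin of 2.0 kcal/mol. The class's rule yields -93.5 kcal/mol plus 17.4 kcal/mol, that is -76.1 kcal/mol, and leaves 2.9 kcal/mol to the computed -73.2 kcal/mol: outside the class's margin of 2.0 kcal/mol; of the two the rule by the count of molecules lands nearer.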